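`C/[N+:5]([CH2-:8])=[CH:3]/[C:7](C)=[O:9].CC(=O)N[CH:1]=[CH2:6]`

The question is how high the barrier of this step stands, and how its value depends on the kind of energy and on the starting point of the count.

In the first partner, C3 carries an acetyl group and is doubly bonded to the positively charged N5, which also bears a methyl group and the negatively charged methylene end C8. In the second partner, C1 carries an acetamido group and C6 is the terminal methylene of the alkene. The reaction as drawn is `C/[N+:5]([CH2-:8])=[CH:3]/[C:7](C)=[O:9].CC(=O)N[CH:1]=[CH2:6]>>CC(=O)N[C@@H:1]1[CH2:8][N:5](C)[C@@H:3]([C:7](C)=[O:9])[CH2:6]1`. As drawn, from left to right, this step is a 1,3-dipolar cycloaddition of an azomethine ylide to an alkene. Two bonds form, C3-C6 and C8-C1, and C6-C1 and C3-N5 each drop to a single bond. The product as drawn is a five-membered ring containing N5.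

From the structures one would expect the acetyl group to lower the frontier orbital energies of the ylide and the amide nitrogen to raise those of the alkene. The forecaster reasoned that the two partners would be reasonably matched, and it judged the alkene to be less activated than a true electron-poor partner. The forecaster reasoned that one pi bond and the delocalization of the ylide would be traded for two new sigma bonds. It thought that the lost conjugation of the acetyl group and of the amide nitrogen would trim the energy released, but the step should stay strongly downhill.

For the numbers, the level is ωB97M-V/def2-TZVP//B3LYP-D3(BJ)/def2-SVP in the gas phase, the energies are given in electronic energy and a barrier is counted from the separated molecules, unless something else is named. The transition state computed for this step is the endo one. The calculation finds a barrier of 9.3 kcal/mol at ωB97M-V/def2-TZVP//B3LYP-D3(BJ)/def2-SVP in the gas phase, in electronic energy, above the separated molecules. On this saddle point, the blind forecast of 13.0 kcal/mol for the barrier in electronic energy above the separated molecules at ωB97M-V/def2-TZVP//B3LYP-D3(BJ)/def2-SVP in the gas phase lies 3.7 kcal/mol over the calculated value.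

Zero-point energy is the vibrational energy that a molecule keeps even at absolute zero. The first correction brings a barrier of 11.1 kcal/mol at ωB97M-V/def2-TZVP//B3LYP-D3(BJ)/def2-SVP in the gas phase, in electronic energy with zero-point energy, above the separated molecules. Next comes a barrier of 10.4 kcal/mol at ωB97M-V/def2-TZVP//B3LYP-D3(BJ)/def2-SVP in the gas phase, in enthalpy, above the separated molecules. The free energy then appears as a barrier of 24.6 kcal/mol at ωB97M-V/def2-TZVP//B3LYP-D3(BJ)/def2-SVP in the gas phase, in free energy (harmonic, 1 atm), above the separated molecules. The treatment of the low modes brings a barrier of 25.3 kcal/mol at ωB97M-V/def2-TZVP//B3LYP-D3(BJ)/def2-SVP in the gas phase, in free energy (low modes after Grimme, 1 atm), above the separated molecules. A change of standard state leads to a barrier of 22.7 kcal/mol at ωB97M-V/def2-TZVP//B3LYP-D3(BJ)/def2-SVP in the gas phase, in free energy (harmonic, 1 M), above the separated molecules, and with the low-mode treatment to a barrier of 23.4 kcal/mol at ωB97M-V/def2-TZVP//B3LYP-D3(BJ)/def2-SVP in the gas phase, in free energy (low modes after Grimme, 1 M), above the separated molecules.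

A second starting point is the complex that the two partners form. Counted from there, the saddle point stands at a barrier of 19.5 kcal/mol at ωB97M-V/def2-TZVP//B3LYP-D3(BJ)/def2-SVP in the gas phase, in electronic energy, above the complex of the two partners. The free-energy count from this zero shows a barrier of 21.3 kcal/mol at ωB97M-V/def2-TZVP//B3LYP-D3(BJ)/def2-SVP in the gas phase, in free energy (harmonic, 1 M), above the complex of the two partners. Counted from the complex of the two partners the barrier in electronic energy at B3LYP-D3(BJ)/def2-SVP in the gas phase is 12.6 kcal/mol higher than counted from the separated molecules. Keep basis-set superposition in mind: with a double-zeta basis, partners that sit close use each other's basis functions, so the complex and the saddle point both come out a few kcal/mol too low relative to the separated molecules.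

Where the step leads is the last question. The path has a reaction energy of -41.8 kcal/mol at ωB97M-V/def2-TZVP//B3LYP-D3(BJ)/def2-SVP in the gas phase, in electronic energy, between the minima at the two ends of the path. The geometry level alone has a reaction energy of -32.6 kcal/mol at B3LYP-D3(BJ)/def2-SVP in the gas phase, in electronic energy, between the minima at the two ends of the path. The overall step has a reaction energy of -53.7 kcal/mol at ωB97M-V/def2-TZVP//B3LYP-D3(BJ)/def2-SVP in the gas phase, in electronic energy, between the separate, relaxed molecules of the two sides. The blind forecast of -42.0 kcal/mol for the reaction energy in electronic energy between the separate, relaxed molecules of the two sides at ωB97M-V/def2-TZVP//B3LYP-D3(BJ)/def2-SVP in the gas phase lies 11.7 kcal/mol over the calculated value.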